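`CCC[C:2]1=[CH:9][C@H:8]2CC[C@@H:4]1[C:6]2=[O:7]`

C8-C6 and C4-C6 break, and nothing new forms between atoms that were apart. The rest is a change of order in bonds already there: C8-C9 rises to a double bond, C2-C4 rises to a double bond, C9-C2 drops to a single bond, and C6-O7 rises to a triple bond.

In `CCC[C:2]1=[CH:9][C@H:8]2CC[C@@H:4]1[C:6]2=[O:7]`, C6 is a carbonyl carbon forming a one-atom bridge between C4 and C8. The six-membered ring holds C2, C9, C8, C4 and two methylene groups, and C2 carries a propyl group. Take the bridge away and the six-membered ring stays, now as `CCC[C:2]1=[CH:4]CC[CH:8]=[CH:9]1`, while C6 and O7 leave as carbon monoxide, `[C-:6]#[O+:7]`.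

The saddle point for this loss and the minima on both sides were optimised at B3LYP-D3(BJ)/def2-SVP. The other two levels, M06-2X/def2-TZVP and ωB97X-D/def2-TZVP, are single points on those geometries. Open for me: how high is the barrier at each level, what reaction energy does each level give, and how far does each barrier stand from the value at the geometry's own level?

Convention for these notes: energies are given in electronic energy at B3LYP-D3(BJ)/def2-SVP in the gas phase, unless something else is named, and a barrier is counted from the reactant at its lowest located minimum.

Starting at the geometry's own level, the calculation arrives at a barrier in electronic energy above the reactant at its lowest located minimum at B3LYP-D3(BJ)/def2-SVP in the gas phase that comes to 34.9 kcal/mol. The first single point yields a barrier in electronic energy above the reactant at its lowest located minimum at M06-2X/def2-TZVP//B3LYP-D3(BJ)/def2-SVP in the gas phase that comes to 36.0 kcal/mol. The second one returns a barrier in electronic energy above the reactant at its lowest located minimum at ωB97X-D/def2-TZVP//B3LYP-D3(BJ)/def2-SVP in the gas phase that comes to 40.5 kcal/mol.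

Now the two ends of the step, with `CCCC1=C[C@H]2CC[C@@H]1C2=O` on one side and the separated products on the other. The geometry's own level assigns the step an 11.2 kcal/mol reaction energy in electronic energy between the separate, relaxed molecules of the two sides at B3LYP-D3(BJ)/def2-SVP in the gas phase. The first single point assigns it a 6.2 kcal/mol reaction energy in electronic energy between the separate, relaxed molecules of the two sides at M06-2X/def2-TZVP//B3LYP-D3(BJ)/def2-SVP in the gas phase. The second one comes out with a 10.3 kcal/mol reaction energy in electronic energy between the separate, relaxed molecules of the two sides at ωB97X-D/def2-TZVP//B3LYP-D3(BJ)/def2-SVP in the gas phase.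

Last question: how far does each single-point barrier stand from the value at the geometry's own level? Set against B3LYP-D3(BJ)/def2-SVP, M06-2X/def2-TZVP//B3LYP-D3(BJ)/def2-SVP raises the barrier, counted from the reactant at its lowest located minimum, by 1.2 kcal/mol, both in electronic energy in the gas phase. Set against B3LYP-D3(BJ)/def2-SVP, ωB97X-D/def2-TZVP//B3LYP-D3(BJ)/def2-SVP raises the barrier, counted from the reactant at its lowest located minimum, by 5.7 kcal/mol, both in electronic energy in the gas phase.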